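The molecule `C=C/[CH:4]=[N+:9](/C)[CH2-:7]` has a vinyl group on C4 and a methyl group on N9, and C7 is a bare methylene end with the formal negative charge, set against the formal positive charge on N9. The alkyne `C1CC1[C:5]#[CH:8]` bears the cyclopropyl group on C5 and a hydrogen on C8. C4 and C7 are the two ends of the unit C4, N9, C7, and either end can meet either alkyne carbon, which gives two ways of joining the molecules. The path names go by C4, the substituted carbon of the first molecule, and by the alkyne carbon that it meets.

On the substituted carbon at unsubstituted carbon path, `C=C/[CH:4]=[N+:9](/C)[CH2-:7].C1CC1[C:5]#[CH:8]>>C=C[C@H:4]1[N:9](C)[CH2:7][C:5](C2CC2)=[CH:8]1`, C4-C8 and C7-C5 form. On the substituted carbon at substituted carbon path, `C=C/[CH:4]=[N+:9](/C)[CH2-:7].C1CC1[C:5]#[CH:8]>>C=C[C@H:4]1[N:9](C)[CH2:7][CH:8]=[C:5]1C1CC1`, C4-C5 and C7-C8 form. On both paths two bonds form, a ring of five atoms closes, C4-N9 drops to a single bond and the triple bond between C5 and C8 becomes a double bond. In `C=C[C@@H:4]1[CH:8]=[C:5](C2CC2)[CH2:7][N:9]1C` the cyclopropyl-bearing C5 is bonded to C7, and in `C=C[C@@H:4]1[C:5](C2CC2)=[CH:8][CH2:7][N:9]1C` it is bonded to C4, the ring carbon that bears the vinyl group.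

From these structures alone the forecaster pictured the vinyl group and the cyclopropyl group side by side on the substituted carbon at substituted carbon path. On the other path it expected the two groups to sit on alternating ring atoms. The forecaster thought that the vinyl group would make C7 the more nucleophilic end and that the cyclopropyl group would leave C8 the more electrophilic alkyne carbon; the second premise is probably mistaken, as cyclopropyl is a donor and should make C8 the more nucleophilic one. The forecaster thought that these two assumed effects alone would pair C7 with C8. The forecaster argued that this polarisation would be weak and that approach geometry would count for more. The forecaster reasoned that the encounter of the two groups would decide the matter. The forecaster expected that the substituted carbon at unsubstituted carbon path would have the lower barrier.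

Unless the sentence names something else, read every energy as electronic energy at ωB97M-V/def2-TZVP on geometries from B3LYP-D3(BJ)/def2-SVP in the gas phase and every barrier as measured from the separated molecules. The blind forecast that the substituted carbon at unsubstituted carbon path would have the lower barrier does not hold: the barrier in electronic energy above the separated molecules at ωB97M-V/def2-TZVP//B3LYP-D3(BJ)/def2-SVP in the gas phase on the substituted carbon at substituted carbon path, 1.8 kcal/mol, and that on the substituted carbon at unsubstituted carbon path, 2.7 kcal/mol, are about the same.

The geometry of each saddle point comes next, beginning with the substituted carbon at unsubstituted carbon path. In the optimised structure, C4-C8 at the transition state of the substituted carbon at unsubstituted carbon path, 2.50 Å, is longer than C7-C5, 2.36 Å. For the progress of each forming bond, the bond orders are of Wiberg's kind, in the IAO basis, at B3LYP-D3(BJ)/def2-SVP. C4-C8 has covered 20% of the way to its product bond order at the transition state of the substituted carbon at unsubstituted carbon path, and C7-C5 has covered 24% of the way to its product bond order. At the transition state of the substituted carbon at unsubstituted carbon path, C7-C5 and C4-C8 are about equally far along.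

The same two questions go to the other path, where C4-C5 at the transition state of the substituted carbon at substituted carbon path, 2.68 Å, is longer than C7-C8, 2.29 Å. On the scale of bond order, C4-C5 has covered 15% of the way to its product bond order at the transition state of the substituted carbon at substituted carbon path, and C7-C8 has covered 26% of the way to its product bond order. The transition state is early in both paths.

Set side by side, the barrier in electronic energy above the separated molecules at ωB97M-V/def2-TZVP//B3LYP-D3(BJ)/def2-SVP in the gas phase of the substituted carbon at unsubstituted carbon path and that of the substituted carbon at substituted carbon path lie 0.9 kcal/mol apart, which counts as about the same. The substituted carbon at substituted carbon path and the substituted carbon at unsubstituted carbon path lie too close to name a winner.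

At the product side of the two paths, the reaction energy in electronic energy between the separate, relaxed molecules of the two sides at ωB97M-V/def2-TZVP//B3LYP-D3(BJ)/def2-SVP in the gas phase on the substituted carbon at substituted carbon path, -82.1 kcal/mol, and that on the substituted carbon at unsubstituted carbon path, -81.6 kcal/mol, are about the same. One further pair of barriers remains: the barrier in electronic energy above the separated molecules at B3LYP-D3(BJ)/def2-SVP in the gas phase on the substituted carbon at substituted carbon path, -1.1 kcal/mol, is lower than that on the substituted carbon at unsubstituted carbon path, 1.1 kcal/mol.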